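Student: In `C=C(C)N(N)[CH:7](C)[OH:8]>>C=C(C)N(N)[C:7](C)=[O:8].[H][H]`, which bonds change when hydrogen leaves, and how high is the barrier?

Tutor: Look at the ring of four atoms in which everything happens: C7, O8, H8 and H7. In the reactant `C=C(C)N(N)[CH:7](C)[OH:8]`, C7 carries H7, a methyl group, the hydroxyl oxygen O8 and a nitrogen. That nitrogen also bears an amino group and an isopropenyl group. O8 carries H8. Compare this with the products, `C=C(C)N(N)[C:7](C)=[O:8]` and `[H][H]`. C7-H7 breaks, O8-H8 breaks, and H8-H7 forms. C7-O8 rises to a double bond, so the alcohol carbon of the reactant is a carbonyl carbon in the product. The two hydrogens sit on neighbouring atoms, and closing the gap between them gives the four-membered ring.

That leaves open questions. How long are the three forming and breaking bonds at the saddle point? Do the two breaking bonds stand at an equal share of their change?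

On the geometry, the calculation gives H8-H7 at 1.23 Å and C7-H7 at 1.93 Å and O8-H8 at 1.13 Å at the transition state.

To compare shares we need a measure: the charges are IAO charges and the bond orders are of Wiberg's kind, in the IAO basis, at B3LYP-D3(BJ)/def2-SVP on the data set's geometries. For the bond from carbon to hydrogen, the calculation finds that C7-H7 stands at 78% of its change in bond order at the transition state. For the bond from oxygen to hydrogen, O8-H8 stands at 46% of its change in bond order. Setting the two breaking bonds side by side, C7-H7 is further along than O8-H8 at the transition state. The new bond between the hydrogens is the third to ask about: H8-H7 stands at 30% of its change in bond order at the transition state.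

What kind of hydrogen is each of the two in this picture? The charges speak to that: the calculation puts -0.44 e on H7 and 0.29 e on H8. The heavy atoms of the ring carry 0.47 e on C7 and -0.58 e on O8.

Does the saddle point look like the reactant or like the products? Over the whole ring, on average the three forming and breaking bonds stand at 51% of their change in bond order at the transition state, and by that measure this is a central transition state.

Now your second question, the energies. A word on conventions: energies are given in electronic energy at B3LYP-D3/TZVP in the gas phase, unless something else is named, and a barrier is counted from the reactant as the data set optimised it on its own. The energies are the RGD1 data set's own, at B3LYP-D3/TZVP; the set assigned the saddle point to this reaction with a trained classifier and reports no path followed from it at a DFT level; bond orders and charges are ours, at B3LYP-D3(BJ)/def2-SVP on the data set's geometries. For the loss of hydrogen the calculation gives a barrier of 74.5 kcal/mol in electronic energy at B3LYP-D3/TZVP in the gas phase (above the reactant as the data set optimised it on its own). How do the two sides compare? The calculation gives a 5.9 kcal/mol reaction energy in electronic energy at B3LYP-D3/TZVP in the gas phase (between the molecules of the two sides, each as the data set optimised it on its own). For the way back, the addition of hydrogen to the carbonyl group, it gives a reverse barrier of 68.6 kcal/mol in electronic energy at B3LYP-D3/TZVP in the gas phase (above the separate products, each as the data set optimised it on its own).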